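The bonds that have to change in `N=[C:7]=[N:2][CH:6]=[CH2:4]>>[H]/N=[C:7]1\[N:2]2[CH2:4][CH:6]12` are C6-C7, C4-N2, C6-C4 and N2-C7. In this step a carbon-carbon bond forms, a carbon-nitrogen bond forms, a carbon-carbon double bond becomes a single bond and a carbon-nitrogen double bond becomes a single bond; the steps of its class, steps that start from one molecule, taken from a public data set and computed anew, all share this pattern of bonds between the same elements. Of a structure only the changing bonds, and which of them have an atom in common, decide on membership; 9 non-hydrogen atoms is the largest member's size. The reactant is an open chain of five non-hydrogen atoms: a carbodiimide with a hydrogen on one nitrogen and a vinyl group on the other. The unlabelled nitrogen stands at one end of the chain, bears that hydrogen and is double-bonded to C7. C7 carries no hydrogen and has a double bond to each of its two nitrogen neighbours. N2 carries no hydrogen and is joined by a single bond to C6. C6 bears one hydrogen and is double-bonded to C4, the methylene end of the chain. In the step, C6-C7 forms and C4-N2 forms. C6-C4 drops to a single bond, and N2-C7 drops to a single bond. New in the product are two three-membered rings with N2 and C6 as their shared atoms, one made of N2, C4 and C6, the other of N2, C6 and C7. N2 now bears three ring bonds, C6 bears three ring neighbours and its hydrogen, and C7 bears an exocyclic imine. Barriers from the minimum at the reactant end of the path, in electronic energy, in the gas phase, on geometries optimised at B3LYP-D3(BJ)/def2-SVP. 68.9 kcal/mol at M06-2X/def2-TZVP, 67.6 kcal/mol at ωB97M-V/def2-TZVP: this step's barrier moves by -1.3 kcal/mol between the two. For that change the class's median is -1.3 kcal/mol over 91 steps computed alike; eight of ten lie between -2.8 kcal/mol and +0.5 kcal/mol; this step lies inside that span. Here the allowance outweighs the class's median move, -1.3 kcal/mol; the barrier at ωB97M-V/def2-TZVP of a next step computed alike is estimated by its barrier at M06-2X/def2-TZVP with the class's median added, give or take 1.8 kcal/mol: it held in eight of ten or more of these steps. This step's own barriers, 68.9 kcal/mol at M06-2X/def2-TZVP and 67.6 kcal/mol at ωB97M-V/def2-TZVP, differ by 1.3 kcal/mol; once the median is added the distance is 0.0 kcal/mol (the sum: 67.6 kcal/mol): within the allowance. This step belongs to the 91 steps counted.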